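Notes to self, starting from the drawing and from what sits on the reacting atoms: `Fc1ccc([C:5]#[N+:6][CH2-:8])cc1.C[C:1]#[C:9]CC#N>>C[C:1]1=[C:9](CC#N)[CH2:8][N:6]=[C:5]1c1ccc(F)cc1`. As drawn, from left to right, this step is a 1,3-dipolar cycloaddition of a nitrile ylide to an alkyne.

Ylide partner: C5 carries a para-fluorophenyl ring and is triple-bonded to N6, which has the formal plus charge. N6 is singly bonded to C8, a bare methylene end with two hydrogens and the formal minus charge. C5 and C8 are the two reacting ends of this three-atom unit, with N6 in the middle.

Alkyne partner: C1 carries a methyl group. C9 carries a methylene group that leads on to a cyano group, and the cyano carbon stands two bonds from C9. The two alkyne carbons bear different groups, so the pairing of ends has to be read off with care: C5 joins the methyl-bearing C1, and C8 joins C9, the carbon with the cyanomethyl arm. Two bonds form, C5-C1 and C8-C9.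

New in the product is a five-membered ring of C1, C9, C8, N6 and C5, with no formal charges left. C1-C9, a triple bond in the alkyne, is a ring double bond here, and the ylide's carbon-nitrogen triple bond is a ring imine double bond. C8 is now a ring methylene between N6 and C9.

The geometries come from B3LYP-D3(BJ)/def2-SVP; the barriers, electronic energies in the gas phase, count from the separated molecules. This step's barrier is 6.6 kcal/mol at B3LYP-D3(BJ)/def2-SVP and 8.3 kcal/mol at B3LYP-D3(BJ)/def2-TZVP: it moves by +1.7 kcal/mol. Over 415 steps of the class, computed alike, that change has a median of +1.6 kcal/mol; its middle eight tenths run from +1.3 kcal/mol to +2.2 kcal/mol: this step lies inside that span. To estimate the barrier at B3LYP-D3(BJ)/def2-TZVP of a next step computed alike, take its barrier at B3LYP-D3(BJ)/def2-SVP, add the median of the class and keep 0.6 kcal/mol as allowance; eight of ten or more of the counted steps lay inside. By themselves this step's two barriers differ by 1.7 kcal/mol; after the median is added the sum, 8.2 kcal/mol, stands 0.1 kcal/mol away, within the allowance. The 415 steps counted include this step.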